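The forecaster thought first of a vinyl group changing seats. The starting material is `[H]/N=C(/N=C)N(N)C=C`, and with labels on the reacting atoms it reads `[H]/N=[C:1](/[N:5]=[CH2:7])[N:2](N)[CH:4]=C`. The vinyl carbon C4 sits on N2, the nitrogen that also carries the amino group. N2 is joined to C1, and C1 is joined to N5, the nitrogen of the methylene imine whose carbon is C7. In the step, N2-C4 breaks and C4-N5 forms. The product is drawn as `[H]/N=[C:1](\[N:2]=[NH2+])[N:5]([CH2-:7])[CH:4]=C`, with a positive charge on the terminal nitrogen next to N2 and a negative charge on C7.

The forecaster pictured C4 passing from N2 to N5 across the short bridge through C1. It reasoned that such a hop should be costly, since the migrating carbon could make poor use of its double bond in so tight an arrangement. The forecaster argued that separated charges in a product without surroundings should count as a handicap, so that the step would run well uphill. The forecaster thought the lone pair on N5 and the push from the amino group on N2 would ease matters, but it expected them only to soften a high barrier. Because the product should lie well above the starting material, the forecaster concluded that the transition state would be late. The new bond to N5 was expected to be only somewhat longer than an ordinary single bond between carbon and nitrogen at that point, while the old bond to N2 should be considerably stretched.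

Now to the optimised structures, beginning with geometry. The bond that has to go starts out as N2-C4 measuring 1.40 Å at the reactant end of the path, and the bond that has to be made ends as C4-N5 measuring 1.42 Å at the product end of the path. At the saddle point the calculation finds C4-N5 measuring 1.60 Å at the transition state. On this distance, the forecast of 1.70 Å for C4-N5 came out 0.10 Å too long, which counts as a hit. The departing bond appears there as N2-C4 measuring 1.80 Å. The forecast of 2.05 Å for N2-C4 came out 0.25 Å too long.

How far have the bonds come by then? A word on bookkeeping is needed here: charges are IAO charges and bond orders are Wiberg bond orders in the IAO basis. The saddle point has C4-N5 with a bond order of 0.74 at the transition state and N2-C4 with a bond order of 0.52. Counted as progress, C4-N5 stands at 71% of its change in bond order, and N2-C4 stands at 54% of its change in bond order. The two neighbouring bonds can be read the same way, as C7-N5 with a bond order of 1.75 and N2-C1 with a bond order of 1.20. The charges on the two nitrogens are worth a look as well. The receiving nitrogen goes from N5 with a charge of -0.27 e at the reactant end of the path to N5 with a charge of -0.03 e at the transition state. The nitrogen that lets go is N2 with a charge of -0.08 e at the reactant end of the path and then N2 with a charge of -0.21 e at the transition state. For the pair of bonds as a whole, the two forming and breaking bonds have made 62% of their change in bond order on average. As to where the saddle point lies along the way, the blind forecast that the transition state would be late holds: this is a late transition state.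

What remains is the cost. For the energies, what follows is electronic energy at B3LYP-D3(BJ)/def2-SVP in the gas phase wherever nothing else is named, with each barrier counted from the minimum at the reactant end of the path. From one end of the path to the other the computed structures give a reaction energy in electronic energy between the minima at the two ends of the path at B3LYP-D3(BJ)/def2-SVP in the gas phase that comes to 25.7 kcal/mol. A recheck of the climb on the same geometries yields a 58.0 kcal/mol barrier in electronic energy above the minimum at the reactant end of the path at M06-2X/def2-TZVP//B3LYP-D3(BJ)/def2-SVP in the gas phase. The second recheck comes to a 58.0 kcal/mol barrier in electronic energy above the minimum at the reactant end of the path at ωB97M-V/def2-TZVP//B3LYP-D3(BJ)/def2-SVP in the gas phase. At the level of the geometries themselves the climb is a 56.1 kcal/mol barrier in electronic energy above the minimum at the reactant end of the path at B3LYP-D3(BJ)/def2-SVP in the gas phase. Here the blind forecast of 48.0 kcal/mol for the barrier in electronic energy above the minimum at the reactant end of the path at B3LYP-D3(BJ)/def2-SVP in the gas phase came out 8.1 kcal/mol too low.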